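A forecaster looking at this step had the structures, the bonds that change, the level and the medium in view, and no computed number of any kind. The step as drawn is `O=[c:5]1[o:6][c:1](-c2ccccc2)[n:4][n:7]1-c1ccc(Cl)cc1>>O=[C:5]=[O:6].Clc1ccc([N-:7][N+:4]#[C:1]c2ccccc2)cc1`. As drawn, from left to right, this step is a loss of carbon dioxide from a 1,3,4-oxadiazol-2(3H)-one to a nitrile imine.

The ring has five atoms: C1, N4, N7, C5 and O6. C1 bears the phenyl group, N7 bears the chlorophenyl group, and C5 carries the exocyclic oxygen. C1-O6 and N7-C5 break, so C5 departs with both its oxygens as carbon dioxide, and C1, N4 and N7 remain as the open chain of the second product. The drawing gives neither the distances at the transition state nor the height of the barrier.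

Those were the questions the forecaster had to reason toward. Loss of the C1-O6 bond was expected to leave positive character on C1, which the phenyl ring and the N4 lone pair should stabilise. Cleavage of N7-C5 would place anionic character on N7 and cationic character on C5, and the forecaster judged that pairing less favourable. The forecaster therefore expected C1-O6 to be considerably more stretched than N7-C5 at the transition state. The forecaster guessed a separate length for each of these two bonds.

The energy of the step was approached from the nature of the two ends. The forecaster reasoned that the electronic energy would climb strongly because a stable heterocycle would give way to carbon dioxide and a high-energy dipole. The forecaster concluded that the transition state should be late. For the barrier the forecaster argued that this loss of carbon dioxide would demand strong heating, and that the aryl groups at both ends would lower the barrier by delocalising the developing dipole. The forecaster guessed a single value for the barrier on this reasoning.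

In the calculation, the path runs in one stage. The optimised reactant has a C1-O6 distance of 1.36 Å at the reactant end of the path and an N7-C5 distance of 1.39 Å. The saddle point then shows a C1-O6 distance of 2.30 Å at the transition state. The forecast of 2.15 Å for C1-O6 is 0.15 Å shorter than the calculated value and counts as a hit. The other breaking bond has an N7-C5 distance of 1.77 Å. The forecast of 1.85 Å for N7-C5 is 0.08 Å longer than the calculated value and counts as a hit.

Bonding across the ring is the next matter, and by bond order is meant the Wiberg bond order in the IAO basis, by charge the IAO charge. The bond order of N7-C5 at the transition state, 0.52, is larger than that of C1-O6, 0.15. Elsewhere in the ring the same structure has C1-N4 with a bond order of 2.17 at the transition state and C5-O6 with a bond order of 1.61. Among the charges, the path starts with O6 with a charge of -0.30 e at the reactant end of the path and reaches O6 with a charge of -0.48 e at the transition state.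

Expressed as progress, C1-O6 has made 86% of its change in bond order, and N7-C5 has made 54% of its change in bond order. The two breaking bonds have made 70% of their change in bond order on average, and the structure has a synchronicity of 0.77 at the transition state. Along the path N7-C5 lags behind C1-O6. The blind forecast that the transition state would be late holds: this is a late transition state.

Energies are the last matter, and the level is B3LYP-D3(BJ)/def2-SVP in the gas phase and the energies are given in electronic energy, unless something else is named; a barrier is counted from the minimum at the reactant end of the path. The step carries a 36.5 kcal/mol reaction energy in electronic energy between the minima at the two ends of the path at B3LYP-D3(BJ)/def2-SVP in the gas phase.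

Continuum media enter next. For the polar medium, going from the gas phase to a conductor-like polarizable continuum model of acetonitrile at B3LYP-D3(BJ)/def2-SVP, in electronic energy, lowers the barrier, counted from the reactant at its lowest located minimum, by 2.8 kcal/mol. The second model of that medium behaves alike in sign: going from the gas phase to the SMD (solvation model based on density) continuum model of acetonitrile at B3LYP-D3(BJ)/def2-SVP, in electronic energy, lowers the barrier, counted from the reactant at its lowest located minimum, by 2.4 kcal/mol. For the other medium, going from the gas phase to a conductor-like polarizable continuum model of toluene at B3LYP-D3(BJ)/def2-SVP, in electronic energy, lowers the barrier, counted from the reactant at its lowest located minimum, by 1.4 kcal/mol. Its second model gives a shift of the same sign: going from the gas phase to the SMD (solvation model based on density) continuum model of toluene at B3LYP-D3(BJ)/def2-SVP, in electronic energy, lowers the barrier, counted from the reactant at its lowest located minimum, by 1.1 kcal/mol.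

Other evaluations of the same stationary points open with a barrier of 53.9 kcal/mol in electronic energy above the minimum at the reactant end of the path at B3LYP/6-31G(d)//B3LYP-D3(BJ)/def2-SVP in the gas phase. Next comes a barrier of 54.0 kcal/mol in electronic energy above the minimum at the reactant end of the path at B3LYP-D3(BJ)/6-31G(d)//B3LYP-D3(BJ)/def2-SVP in the gas phase. Then comes a barrier of 50.5 kcal/mol in electronic energy above the minimum at the reactant end of the path at B3LYP-D3(BJ)/def2-TZVP//B3LYP-D3(BJ)/def2-SVP in the gas phase. The reference value in this discussion is a barrier of 53.4 kcal/mol in electronic energy above the minimum at the reactant end of the path at B3LYP-D3(BJ)/def2-SVP in the gas phase. The blind forecast of 40.0 kcal/mol for the barrier in electronic energy above the minimum at the reactant end of the path at B3LYP-D3(BJ)/def2-SVP in the gas phase lies 13.4 kcal/mol under the calculated value. On the same geometries the more reliable ωB97M-V/def2-TZVP gives this step a barrier of 60.1 kcal/mol.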